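Two bonds have to be made in `CC(=O)[CH:5]=[N+:9]=[N-:7].C[C:3](C)=[CH:8]C1CC1>>CC(=O)[C@H:5]1[N:9]=[N:7][C:3](C)(C)[C@H:8]1C1CC1`: C5-C8 and N7-C3. The carbon C5 carries the carbonyl group and stands at the end of the diazo unit; C8 carries the cyclopropyl ring, and C3 carries two methyl groups. C5-N9 drops to a single bond, and C8-C3 drops to a single bond, in the same step. N9 and N7 stay joined, and the atoms C5, N9, N7, C3 and C8 make up a five-membered ring in the product. The step drawn here, read from left to right, is a 1,3-dipolar cycloaddition of a diazo compound to an alkene.

The saddle point and the minima on both sides were optimised at B3LYP-D3(BJ)/def2-SVP, and every other level named below is a single point on those geometries. At the saddle point the reacting atoms form a ring of five atoms, and the carbonyl group on C5 is s-trans, its oxygen on the side of its bond to C5 away from the double bond C5-N9. How high does the barrier stand at the level of the optimisation? What does each of the other levels give for it, and for the reaction energy? How far does each barrier lie from the first one?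

Unless something else is named, an energy here is an electronic energy at B3LYP-D3(BJ)/def2-SVP in the gas phase and a barrier is counted from the separated molecules. On that footing the step has a barrier of 16.7 kcal/mol in electronic energy above the separated molecules at B3LYP-D3(BJ)/def2-SVP in the gas phase. The single points begin with a barrier of 20.5 kcal/mol in electronic energy above the separated molecules at B3LYP-D3(BJ)/def2-TZVP//B3LYP-D3(BJ)/def2-SVP in the gas phase. The next name in the series brings a barrier of 19.0 kcal/mol in electronic energy above the separated molecules at M06-2X/6-31G(d)//B3LYP-D3(BJ)/def2-SVP in the gas phase. With the other basis set, the step carries a barrier of 23.4 kcal/mol in electronic energy above the separated molecules at M06-2X/def2-TZVP//B3LYP-D3(BJ)/def2-SVP in the gas phase. The third name in the series starts from a barrier of 19.7 kcal/mol in electronic energy above the separated molecules at ωB97X-D/def2-SVP//B3LYP-D3(BJ)/def2-SVP in the gas phase. Its companion single point closes the series with a barrier of 23.7 kcal/mol in electronic energy above the separated molecules at ωB97X-D/def2-TZVP//B3LYP-D3(BJ)/def2-SVP in the gas phase.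

Now the product side. The optimised structures lead to a reaction energy that comes to -25.1 kcal/mol in electronic energy between the separate, relaxed molecules of the two sides at B3LYP-D3(BJ)/def2-SVP in the gas phase. The single points begin here with a reaction energy that comes to -18.8 kcal/mol in electronic energy between the separate, relaxed molecules of the two sides at B3LYP-D3(BJ)/def2-TZVP//B3LYP-D3(BJ)/def2-SVP in the gas phase. Next in the series stands a reaction energy that comes to -34.4 kcal/mol in electronic energy between the separate, relaxed molecules of the two sides at M06-2X/6-31G(d)//B3LYP-D3(BJ)/def2-SVP in the gas phase. The other basis set brings a reaction energy that comes to -26.5 kcal/mol in electronic energy between the separate, relaxed molecules of the two sides at M06-2X/def2-TZVP//B3LYP-D3(BJ)/def2-SVP in the gas phase. The third name opens with a reaction energy that comes to -33.6 kcal/mol in electronic energy between the separate, relaxed molecules of the two sides at ωB97X-D/def2-SVP//B3LYP-D3(BJ)/def2-SVP in the gas phase. Its companion closes the series with a reaction energy that comes to -27.8 kcal/mol in electronic energy between the separate, relaxed molecules of the two sides at ωB97X-D/def2-TZVP//B3LYP-D3(BJ)/def2-SVP in the gas phase.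

What separates each barrier from the one at the level of the optimisation, taken in the same order? For the first single point, going from B3LYP-D3(BJ)/def2-SVP to B3LYP-D3(BJ)/def2-TZVP//B3LYP-D3(BJ)/def2-SVP, in electronic energy in the gas phase, raises the barrier, counted from the separated molecules, by 3.8 kcal/mol. For the second, going from B3LYP-D3(BJ)/def2-SVP to M06-2X/6-31G(d)//B3LYP-D3(BJ)/def2-SVP, in electronic energy in the gas phase, raises the barrier, counted from the separated molecules, by 2.3 kcal/mol. For the third, going from B3LYP-D3(BJ)/def2-SVP to M06-2X/def2-TZVP//B3LYP-D3(BJ)/def2-SVP, in electronic energy in the gas phase, raises the barrier, counted from the separated molecules, by 6.7 kcal/mol. For the fourth, going from B3LYP-D3(BJ)/def2-SVP to ωB97X-D/def2-SVP//B3LYP-D3(BJ)/def2-SVP, in electronic energy in the gas phase, raises the barrier, counted from the separated molecules, by 3.0 kcal/mol. Finally, going from B3LYP-D3(BJ)/def2-SVP to ωB97X-D/def2-TZVP//B3LYP-D3(BJ)/def2-SVP, in electronic energy in the gas phase, raises the barrier, counted from the separated molecules, by 7.0 kcal/mol.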